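`C[n:9]1[n:6][n:5][c:3](-c2ccncc2)[n:4]1`

On the page this is an easy ring to read: five members, four nitrogens and one carbon. The methyl group sits on N9, and N9 has N6 and N4 as its ring neighbours. A pyridine ring sits on C3, the only ring carbon, which has N5 and N4 on either side of it. N6 and N5 are joined to each other and carry no substituent. The reaction as drawn is `C[n:9]1[n:6][n:5][c:3](-c2ccncc2)[n:4]1>>C[N-:9][N+:4]#[C:3]c1ccncc1.[N:6]#[N:5]`. The step drawn here, read from left to right, is a loss of dinitrogen from a 2,5-disubstituted tetrazole to a nitrile imine. Two ring bonds break, C3-N5 and N9-N6. N6 and N5 leave as dinitrogen, while N4 stays bonded to N9 and to C3.

The forecaster reasoned that the cost of giving up the stable ring would come first and that the strong triple bond of dinitrogen would pay back only late. The forecaster judged that this cost should set the barrier. The pyridine ring should ease it somewhat through conjugation with the carbon end of the nitrile imine. The forecaster expected N9-N6 to stretch first because a single bond between two nitrogens should be weak. C3-N5 should lag as a stronger carbon-nitrogen bond and should finish breaking past the saddle point. The forecaster reasoned that the dinitrogen triple bond would partly make up for the uphill cost, so the transition state should be central. The forecaster pictured one continuous motion through a single saddle point with no intermediate, so the path should run in one stage.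

Now to the calculation. What follows is electronic energy at B3LYP-D3(BJ)/def2-SVP in the gas phase wherever nothing else is named, with each barrier counted from the minimum at the reactant end of the path. Bond orders are Wiberg bond orders in the IAO basis and charges are IAO charges. The two bonds to watch are C3-N5 and N9-N6. At 1% of the stretch of the path in which the bonds change the electronic energy at B3LYP-D3(BJ)/def2-SVP in the gas phase is 8.0 kcal/mol above the minimum at the reactant end of the path, with C3-N5 at 1.37 Å (bond order 1.29), N9-N6 at 1.43 Å (1.18).

Where does the transition state lie? The transition state comes at 59% of the stretch of the path in which the bonds change. The blind forecast that the transition state would be central does not hold: judged by how far the bond changes have come at the transition state, 70% on average (under 40% early, over 60% late), the transition state is late; the per cent of the stretch says where it lies on the way, which is another measure.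

How high is that pass? The calculation gives a barrier in electronic energy above the minimum at the reactant end of the path at ωB97M-V/def2-TZVP//B3LYP-D3(BJ)/def2-SVP in the gas phase that comes to 52.2 kcal/mol. The path itself has a barrier in electronic energy above the minimum at the reactant end of the path at B3LYP-D3(BJ)/def2-SVP in the gas phase that comes to 44.0 kcal/mol. The blind forecast of 43.0 kcal/mol for the barrier in electronic energy above the minimum at the reactant end of the path at B3LYP-D3(BJ)/def2-SVP in the gas phase came out 1.0 kcal/mol too low, which counts as a hit.

Which ring bond moves first, N9-N6 or C3-N5? The blind forecast that N9-N6 would change before C3-N5 along the path holds: along the path N9-N6 changes before C3-N5. N9-N6 is half changed at 29% of the stretch of the path in which the bonds change, while C3-N5 is half changed at 52% of that stretch. On the shape of the profile, the blind forecast that the path would run in one stage holds: the path runs in one stage.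

Now take N9-N6 and C3-N5 once more. At 97% of the stretch of the path in which the bonds change the electronic energy at B3LYP-D3(BJ)/def2-SVP in the gas phase is 32.6 kcal/mol above the minimum at the reactant end of the path, with C3-N5 at 2.40 Å (bond order 0.08), N9-N6 at 2.54 Å (0.07). At 97% of that stretch the path is not yet at its end: the energy there lies 7.5 kcal/mol above the minimum at the product end of the path. The step carries a reaction energy in electronic energy between the minima at the two ends of the path at B3LYP-D3(BJ)/def2-SVP in the gas phase that comes to 25.1 kcal/mol.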